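`Cl[C:1]1=[CH:2][CH:3]=[CH:8]CC1.O=C[CH:7]=[CH2:6]`

Six atoms carry every change in this step: C1, C2, C3 and C8 of the diene `Cl[C:1]1=[CH:2][CH:3]=[CH:8]CC1`, and C6 and C7 of its partner `O=C[CH:7]=[CH2:6]`. At the saddle point these reacting atoms form a ring of six, in the endo shape, with the diene part s-cis. What do the drawn structures demand? C1-C6 forms and C8-C7 forms. C2-C3 rises to a double bond. C1-C2 drops to a single bond, C3-C8 drops to a single bond, and C6-C7 drops to a single bond. The chlorine stays on C1 and the aldehyde group stays on C7, and the product is `O=C[C@@H:7]1[C@H:8]2CC[C@:1](Cl)([CH:2]=[CH:3]2)[CH2:6]1`.

That much can be read without any number. What has to be known before a barrier means anything? Which structures it stands on, and which level supplied the energy. The saddle point and the minima on both sides were optimised at B3LYP-D3(BJ)/def2-SVP in the gas phase; every other level named below is a single point on those structures. As a convention, energies are given in electronic energy at B3LYP-D3(BJ)/def2-SVP in the gas phase, unless something else is named, and a barrier is counted from the separated molecules.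

How high is the saddle point at the geometry's own level? The optimisation leads to a 10.5 kcal/mol barrier in electronic energy above the separated molecules at B3LYP-D3(BJ)/def2-SVP in the gas phase. What does a sceptic ask next? What the same structures yield elsewhere. The single point with the second functional and its triple-zeta basis set puts the step at a 12.6 kcal/mol barrier in electronic energy above the separated molecules at PBE0-D3(BJ)/def2-TZVP//B3LYP-D3(BJ)/def2-SVP in the gas phase. The third functional comes with two basis sets. With the first of them the calculation finds a 15.5 kcal/mol barrier in electronic energy above the separated molecules at ωB97X-D/def2-SVP//B3LYP-D3(BJ)/def2-SVP in the gas phase. With the second the result is a 17.7 kcal/mol barrier in electronic energy above the separated molecules at ωB97X-D/6-311+G(d,p)//B3LYP-D3(BJ)/def2-SVP in the gas phase.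

And the energy of the reaction itself, from the two reactants to the bicyclic product? The geometry's own level has a reaction energy in electronic energy between the separate, relaxed molecules of the two sides at B3LYP-D3(BJ)/def2-SVP in the gas phase that comes to -35.4 kcal/mol. The next level in the same order yields a reaction energy in electronic energy between the separate, relaxed molecules of the two sides at PBE0-D3(BJ)/def2-TZVP//B3LYP-D3(BJ)/def2-SVP in the gas phase that comes to -38.9 kcal/mol. Then comes a reaction energy in electronic energy between the separate, relaxed molecules of the two sides at ωB97X-D/def2-SVP//B3LYP-D3(BJ)/def2-SVP in the gas phase that comes to -42.4 kcal/mol. The fourth entry is a reaction energy in electronic energy between the separate, relaxed molecules of the two sides at ωB97X-D/6-311+G(d,p)//B3LYP-D3(BJ)/def2-SVP in the gas phase that comes to -37.8 kcal/mol.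

How far does each barrier stand from the one at the level of the geometry? Level by level, in the same order: set against B3LYP-D3(BJ)/def2-SVP, PBE0-D3(BJ)/def2-TZVP//B3LYP-D3(BJ)/def2-SVP raises the barrier, counted from the separated molecules, by 2.1 kcal/mol, both in electronic energy in the gas phase. Next, set against B3LYP-D3(BJ)/def2-SVP, ωB97X-D/def2-SVP//B3LYP-D3(BJ)/def2-SVP raises the barrier, counted from the separated molecules, by 5.0 kcal/mol, both in electronic energy in the gas phase. Finally, set against B3LYP-D3(BJ)/def2-SVP, ωB97X-D/6-311+G(d,p)//B3LYP-D3(BJ)/def2-SVP raises the barrier, counted from the separated molecules, by 7.1 kcal/mol, both in electronic energy in the gas phase.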